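Student: How high is the barrier for turning `C[C@H]1CNC1=O` into `NC[C@@H]1CC1=O`, and what does the saddle point look like?

Tutor: Let us begin with what a forecaster thought on seeing only the two structures. The forecaster reasoned that neither partner in the new bonds is suited to its task. It thought that the methyl carbon is unactivated and would grip its hydrogen strongly. It reasoned that the lone pair of the amide nitrogen is tied up by conjugation with the carbonyl group, and that giving up this conjugation would be costly. The forecaster judged the three-membered ketone ring of the product to be an uncomfortable place for a carbonyl carbon, whereas the four-membered lactam was thought to be the more comfortable ring. The step should therefore be strongly uphill in the forecaster's view. From a product lying so high, the forecaster inferred that the transition state should look like the product, that is, late. The bond from the methyl carbon to the hydrogen was expected to be stretched past the point of being half broken, and the bond from nitrogen to the hydrogen was expected to be close to formed. The forecaster argued that a hydrogen shift with no polar assistance would be intrinsically costly, so the barrier should exceed the thermodynamic climb by a wide margin.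

Now read the labelled reaction yourself: `O=[C:8]1[C@@H]([CH3:9])C[NH:4]1>>O=[C:8]1[C@H](C[NH2:4])[CH2:9]1`. Four bonds change. C9-C8 forms and N4-H9 forms. C9-H9 breaks and N4-C8 breaks. The four reacting atoms, C9, H9, N4 and C8, make up a ring of four atoms at the transition state. In the reactant N4 and C8 belong to the four-membered ring. In the product C8 and C9 belong to a three-membered ring, and N4 sits outside it as an amino group.

The data set of Grambow, Pattanaik and Green gives the saddle point and the energies at ωB97X-D3/def2-TZVP: electronic energies in the gas phase, each side as the set optimised it. Ours, at B3LYP-D3(BJ)/def2-SVP on the set's geometries, are the bond orders (Wiberg, IAO basis), the IAO charges and any energy named at that level. The set checked that the motion of the imaginary mode fits the bonds that change, and it reports no path followed down from the saddle point.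

Take the hydrogen and its two bonds. The calculation gives a C9-H9 distance of 1.09 Å in the reactant, and beside it stands an N4-H9 distance of 1.01 Å in the product. At the saddle point it gives 2.23 Å for C9-C8 and 1.06 Å for N4-H9 and 2.00 Å for C9-H9 and 1.60 Å for N4-C8 at the transition state. In bond orders, the bond order of C9-H9 at the transition state, 0.16, is smaller than that of N4-C8, 0.72, and the bond order of C9-C8 at the transition state, 0.15, is smaller than that of N4-H9, 0.69. On how far each of the hydrogen's bonds has changed: C9-H9 has made 83% of its change in bond order at the transition state, and N4-H9 has made 75% of its change in bond order. On the two bonds at the carbonyl carbon: N4-C8 has made 40% of its change in bond order, and C9-C8 has made 15% of its change in bond order. Over the whole set, the four forming and breaking bonds have made 53% of their change in bond order on average. The charges tell where the electrons sit: the calculation gives C9 with a charge of -0.39 e in the reactant and C9 with a charge of -0.70 e at the transition state.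

Next the energies. The calculation gives a barrier of 92.5 kcal/mol above the reactant. For the two sides it gives a 37.6 kcal/mol reaction energy. For the way back it gives a reverse barrier above the product that comes to 54.9 kcal/mol.

That leaves the verdicts, item by item. On the bond from nitrogen to hydrogen: the blind forecast of 1.20 Å for N4-H9 at the transition state was 0.14 Å too long, which counts as a hit. On the bond from carbon to hydrogen: the forecast of 1.55 Å for C9-H9 was 0.45 Å too short. On the place of the saddle point: the blind forecast that the transition state would be late does not hold: the saddle point is central. On the height: the blind forecast of 88.0 kcal/mol for the barrier was 4.5 kcal/mol too low.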